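How high is the barrier for this bond to turn? Let us start from the molecule: `[C:5]([N:1]([c:3]1c(onc1-c1c(Cl)cccc1Cl)C)C)([N:6]1[CH2:4]CCC[CH2:2]1)=[O:7]`. The neural network potential OrbMol v2 provided energies and geometries. An isoxazole ring carries a methyl group, a dichlorophenyl group and, at C3, the nitrogen N1. N1 holds a methyl group of its own and the carbonyl carbon C5, which bears the oxygen O7. C5 also holds N6, the nitrogen of a piperidine ring, and the ring carbons C2 and C4 sit on either side of that nitrogen. No bond forms or breaks: this is a turn about the carbon-nitrogen bond of a urea. The moving axis is C5-N6: the whole piperidine ring swings about it, while O7 and N1 stay on C5.

The drawing leaves several things open. Which ring carbon faces O7 at each end of the turn? Does the axis stretch on the way over? Does N6 keep its shape, and does N1 take part?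

Follow the ring carbons first. At the start C4 stands on the side of O7, and at the end C2 does. C4 and C2 are alike in the drawing, so any gap between the ends comes from the shape of the rest. The dihedral angle O7-C5-N6-C2 moves from about 130° at the start to 59° at the saddle and to about 15° at the end. The torsion angle O7-C5-N6-C4 passes from about -10° at the start to -64° in the transition state and to about -120° at the end. At the transition state C4 and C2 straddle the carbonyl plane and lean toward O7.

Now look at the axis itself. C5-N6 goes from 1.39 Å through 1.43 Å in the transition structure to 1.39 Å. C5-O7 stands at 1.21 Å in the transition state, against 1.22 Å at the start and 1.21 Å at the end. Then look at the ring nitrogen. The total of the bond angles around N6 is 346° at the start, about 330° at the saddle point and 344° at the end. Then comes N1, the other nitrogen on C5. C5-N1 runs from 1.39 Å at the start to 1.37 Å at the saddle and to 1.39 Å at the end. At the saddle point the twist about N1-C5 (zero when flat) comes to about 5°; it is about 20° at the start and about 5° at the end.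

Now we reach the energies. Values are gas-phase electronic energy, measured from the first minimum, except where stated. The path crosses a saddle point 6.2 kcal/mol above the start in electronic energy. The second minimum sits 2.9 kcal/mol above the first in electronic energy. The same profile gives 3.3 kcal/mol in electronic energy for the reverse step. In free energy at 298 K, end minus start is 2.6 kcal/mol. For your question, the answer is a barrier of 6.1 kcal/mol in free energy at 298 K, low modes after Grimme. The path was traced from a single initial conformer. Every value here comes from the same calculation. The potential approximates ωB97M-V/def2-TZVPD. The ring nitrogen N6 offers a further path. Only one of the two paths over the top was followed.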